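In `CC/[N:5]=[C:3](\C)[N:4](C)[C:2](C)=O>>CC[N:5](/[C:3](C)=[N:4]/C)[C:2](C)=O` one bond has to be made, C2-N5, and one has to be broken, C2-N4.

As drawn, from left to right, this step is a 1,3-shift of an acyl group between the two nitrogens of an amidine.

What is the reactant? It is an amidine whose two nitrogens, N4 and N5, both stand on C3. C3 carries a methyl group as its third substituent, and it bears no hydrogen. N5 is joined to C3 by the double bond as drawn, and its other neighbour is an ethyl group. N4 is joined to C3 by a single bond, and it also bears a methyl group and the acyl carbon C2. N4 therefore has three carbon neighbours, while N5 has two.

What is the group that changes its nitrogen? It is an acetyl group. C2 carries a methyl group and a doubly bonded oxygen, and both of these stay on C2 in this step. The bond from C2 to nitrogen is the one thing at this carbon that changes. C2 is bonded to C3 on neither side of the reaction.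

What happens in the amidine unit itself? With the acyl carbon gone from N4 and attached to N5, the double bond has to change its place. C3-N5 drops to a single bond, and N4-C3 rises to a double bond. C3 keeps both nitrogens and its methyl group.

What is new in the product? C2-N5 is the new bond, and N5 now bears the ethyl group, C3 and the acetyl group. N4 bears its methyl group and is doubly bonded to C3. The product is an isomer of the reactant.

Geometries from B3LYP-D3(BJ)/def2-SVP; on them electronic energies in the gas phase, barriers from the reactant at its lowest located minimum.

The barrier of this step: 30.3 kcal/mol at B3LYP-D3(BJ)/def2-SVP; 31.1 kcal/mol at ωB97M-V/def2-TZVP; the move, +0.8 kcal/mol.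

Of its class 49 steps are computed alike: for them that move has a median of +1.4 kcal/mol, and eight of ten lie between +0.8 kcal/mol and +2.0 kcal/mol: this step lies at the lower edge of that span.

A next step of this class computed alike: its barrier at B3LYP-D3(BJ)/def2-SVP plus the class's median, give or take 0.6 kcal/mol, is what to expect at ωB97M-V/def2-TZVP: it held in eight of ten or more of these steps.

This step's own sum, 31.7 kcal/mol, misses its barrier at ωB97M-V/def2-TZVP by 0.6 kcal/mol: within the allowance; without the median added the miss is 0.8 kcal/mol; this step is itself among the 49 steps counted.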